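In `CC(C)(C)/[CH:1]=[CH:4]/[CH+][C:9](C(F)(F)F)=[CH2:6]>>CC(C)(C)[C@H:1]1[CH2:6][C+:9](C(F)(F)F)C=[CH:4]1`, the one bond to be made is C6-C1, no bond is to be broken outright, and the double bonds C6-C9 and C4-C1 each drop to a single bond. The step drawn here, read from left to right, is a 4 pi electrocyclic ring closure of a pentadienyl cation. The reactant is an open chain of five carbons bearing one positive charge. It runs from C1 through C4 to an unlabelled methine carbon, then on through C9 to C6. The formal charge is drawn on that methine carbon, which carries one hydrogen and stands between C4 and C9. C1 is one end of the chain: it bears one hydrogen and a tert-butyl group, and a double bond joins it to C4, which bears one hydrogen. C6 is the other end, a methylene group joined by a double bond to C9. C9 carries the trifluoromethyl group and no hydrogen. The two atoms that meet are thus the two ends of the chain, one with the tert-butyl group, the other with two hydrogens; the trifluoromethyl group stands on the atom next to C6 and on neither end. Reactant and product are isomers, each a monocation. The product is a five-membered carbocycle closed by the new bond C6-C1, its ring made up of C1, C6, C9, the methine carbon and C4. C1 is now a stereocentre bearing its hydrogen and the tert-butyl group, C6 a ring methylene, C9 the seat of the formal charge beside the trifluoromethyl group, and a new double bond joins C4 to the methine carbon. Geometries from B3LYP-D3(BJ)/def2-SVP; on them electronic energies in the gas phase, barriers from the reactant at its lowest located minimum. Between B3LYP-D3(BJ)/def2-SVP and ωB97M-V/def2-TZVP this step's barrier moves by -2.7 kcal/mol: from 15.7 kcal/mol to 13.0 kcal/mol. In its class, 188 steps computed alike, the same change comes to -2.1 kcal/mol in the median and to between -4.1 kcal/mol and -0.4 kcal/mol in eight of ten: this step lies inside that span. Add the class's median to a barrier at B3LYP-D3(BJ)/def2-SVP: in eight of ten or more of these steps the sum lay within 2.0 kcal/mol of the barrier at ωB97M-V/def2-TZVP; on a next step of the class allow for as much. For this step the sum is 13.6 kcal/mol and the barrier at ωB97M-V/def2-TZVP 13.0 kcal/mol: 0.6 kcal/mol apart, within the allowance; with nothing added the two barriers lie 2.7 kcal/mol apart; this step is itself among the 188 steps counted.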